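`CC(=O)O[C:8]([CH:6]=[CH2:5])=[CH2:1].O=[N+]([O-])[C:3]#[C:9]C(F)(F)F`

Look at the bonds that have to be made: C5-C3 and C1-C9, in the reaction as drawn, `CC(=O)O[C:8]([CH:6]=[CH2:5])=[CH2:1].O=[N+]([O-])[C:3]#[C:9]C(F)(F)F>>CC(=O)O[C:8]1=[CH:6][CH2:5][C:3]([N+](=O)[O-])=[C:9](C(F)(F)F)[CH2:1]1`. As drawn, from left to right, this step is a Diels-Alder reaction with an alkyne as the dienophile. What do you have on the left? One molecule, `[CH2:5]=[CH:6][C:8](=[CH2:1])OC(C)=O`, is a chain of four carbons with the double bonds C8-C1 and C5-C6, joined through the single bond C6-C8. C1 and C5 are its two methylene ends, C6 carries one hydrogen, and C8 carries the acetoxy group through its oxygen. The other molecule, `O=[N+]([O-])[C:3]#[C:9]C(F)(F)F`, is an alkyne: its triple bond C3-C9 has a nitro group on C3 and a trifluoromethyl group on C9. Which end meets which? C5 bonds to C3, the carbon with the nitro group, and C1 bonds to C9, the carbon with the trifluoromethyl group. And what has to break? As drawn, no bond comes apart entirely; what you see are changes of order. C8-C1 drops to a single bond, C5-C6 drops to a single bond, and C6-C8 rises to a double bond. C3-C9 is a triple bond on the left and a double bond on the right. What is new in the product? A ring of six carbon atoms, with C1 as a methylene group between C8 and C9, and C5 as a methylene group between C6 and C3. The geometries come from B3LYP-D3(BJ)/def2-SVP; the barriers, electronic energies in the gas phase, count from the separated molecules. From B3LYP-D3(BJ)/def2-SVP to ωB97M-V/def2-TZVP this step's barrier goes from 2.3 kcal/mol to 8.5 kcal/mol: by +6.2 kcal/mol. Among the 377 steps of its class computed alike the median move is +6.2 kcal/mol; between +4.8 kcal/mol and +8.3 kcal/mol lie eight of ten: this step lies inside that span. On a next step computed alike the B3LYP-D3(BJ)/def2-SVP barrier and the class's median together estimate the barrier that ωB97M-V/def2-TZVP would give, allowance 2.1 kcal/mol: among the steps counted the allowance covered eight of ten or more. Left as they are, this step's two barriers are 6.2 kcal/mol apart; the median puts the sum at 8.5 kcal/mol, a distance of 0.0 kcal/mol: within the allowance. The 377 steps counted do not include this step.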